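A forecaster with only the structures in hand would look first at the five-membered ring and its double bond. The step as drawn is `Fc1c(F)c(F)c([C:5]2=[CH:9][CH2:4]C[CH2:7]2)c(F)c1F>>Fc1c(F)c(F)c([C:5]2=[CH:7]C[CH:4]=[CH:9]2)c(F)c1F.[H][H]`. The step drawn here, read from left to right, is a loss of dihydrogen from a five-membered ring (a 1,4-elimination across the ring). The ring of the reactant holds C5, C9, C4, C7 and one unlabelled methylene carbon. C5 carries the aryl group with its five fluorine atoms and is doubly bonded to C9. C4 stands next to C9, C7 stands next to C5, and the methylene carbon links C4 to C7. C4 gives up H4 and C7 gives up H7, so the H4-C4 and C7-H7 bonds break and the H4-H7 bond forms. Within the ring, C4-C9 and C5-C7 each rise to a double bond, while C9-C5 drops to a single bond.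

The forecaster reasoned that this loss of hydrogen should be costly. The H4-H7 bond was expected to become strong only with the two hydrogens close to each other. The two carbon-hydrogen bonds would have to be substantially broken before that. The forecaster also expected the step to be clearly endothermic because two carbon-hydrogen bonds would be sacrificed for one hydrogen molecule and some conjugation. To the forecaster the aryl group on C5 would have only a small influence on the barrier. The forecaster concluded that these costs should fix a figure for the barrier. The forecaster argued that the saddle point should lie late because the step would be endothermic and the H4-H7 bond would have to be well along by then. The forecaster pictured C7-H7 as strongly stretched at that point. H4-H7 was expected to be already close to its length in free hydrogen.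

The height of the climb is the question to start from. Barriers are counted from the minimum at the reactant end of the path; unless something else is named they are given in electronic energy, in the gas phase, at ωB97M-V/def2-TZVP//B3LYP-D3(BJ)/def2-SVP. With the saddle point and the minima on both sides kept as optimised at B3LYP-D3(BJ)/def2-SVP, the barrier in electronic energy above the minimum at the reactant end of the path in the gas phase comes to 60.5 kcal/mol at B3LYP-D3(BJ)/def2-SVP, 65.5 kcal/mol at B3LYP/6-31G(d), 60.7 kcal/mol at PBE0-D3(BJ)/def2-TZVP, 66.0 kcal/mol at ωB97X-D/def2-TZVP and 64.2 kcal/mol at ωB97M-V/def2-TZVP. The blind forecast of 62.0 kcal/mol for the barrier in electronic energy above the minimum at the reactant end of the path at ωB97M-V/def2-TZVP//B3LYP-D3(BJ)/def2-SVP in the gas phase was 2.2 kcal/mol too low. The overall balance comes to a reaction energy of 31.3 kcal/mol in electronic energy between the minima at the two ends of the path at ωB97M-V/def2-TZVP//B3LYP-D3(BJ)/def2-SVP in the gas phase. Continuum media enter next: going from the gas phase to the SMD (solvation model based on density) continuum model of acetonitrile at B3LYP-D3(BJ)/def2-SVP, in electronic energy, moves the barrier, counted from the reactant at its lowest located minimum, by 0.2 kcal/mol, which counts as about the same. For the other solvent, going from the gas phase to the SMD (solvation model based on density) continuum model of toluene at B3LYP-D3(BJ)/def2-SVP, in electronic energy, moves the barrier, counted from the reactant at its lowest located minimum, by 0.1 kcal/mol, which counts as about the same.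

The geometry of the saddle point comes next, starting from the new bond between the hydrogens. The optimised structure has H4-H7 measuring 0.98 Å at the transition state, set against H4-H7 measuring 0.76 Å at the product end of the path. The blind forecast of 1.00 Å for H4-H7 at the transition state was 0.02 Å too long, which counts as a hit. The two carbon-hydrogen bonds begin the path with C7-H7 measuring 1.11 Å at the reactant end of the path and H4-C4 measuring 1.11 Å. On the C7 side the stretched bond reaches C7-H7 measuring 1.57 Å at the transition state. The forecast of 1.48 Å for C7-H7 was 0.09 Å too short, which counts as a hit. The C4 side completes the comparison: H4-C4 at the transition state, 1.59 Å, and C7-H7, 1.57 Å, are about the same.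

The electronic side of the change can be read from two further quantities. Charges are IAO charges and bond orders are Wiberg bond orders in the IAO basis, at B3LYP-D3(BJ)/def2-SVP. Among the atoms that lose a bond, H4 goes from a charge of 0.13 e on H4 at the reactant end of the path to a charge of 0.02 e on H4 at the transition state. H7 goes from a charge of 0.12 e on H7 at the reactant end of the path to a charge of 0.01 e on H7 at the transition state. The carbon C4 goes from a charge of -0.24 e on C4 at the reactant end of the path to a charge of -0.15 e on C4 at the transition state. Its counterpart C7 goes from a charge of -0.24 e on C7 at the reactant end of the path to a charge of -0.15 e on C7 at the transition state.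

The shape of the path is plain in the calculation: the path has a single stage, and along the path H4-C4 and C7-H7 change together. Bond by bond, the computed structure carries a bond order of 0.49 for H4-H7 at the transition state, with a bond order of 0.38 for H4-C4 and a bond order of 0.40 for C7-H7. The ring bonds stand at a bond order of 1.41 for C4-C9, a bond order of 1.34 for C5-C7 and a bond order of 1.43 for C9-C5. H4-H7 has covered 49% of the way to its product bond order. H4-C4 has covered 59% of the way to its product bond order, and C7-H7 has covered 57% of the way to its product bond order. On average the three forming and breaking bonds stand at 55% of their change in bond order, with a synchronicity of 0.95 at the transition state. The blind forecast that the transition state would be late does not hold: the saddle point is central.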